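`CN[C:4](=O)[C:2](=[O:9])[CH2:6]O`

Which bonds are made and broken among C2, C4, C6 and O9 stands in the drawn reaction: `CN[C:4](=O)[C:2](=[O:9])[CH2:6]O>>[O+:9]#[C-:2].CN[C:4](=O)[CH2:6]O`. The steps classed with this one are steps that start from one molecule, taken from two public data sets and computed anew; they share one pattern of bonds with it: a carbon-carbon bond forms, two carbon-carbon bonds break and a carbon-oxygen double bond becomes a triple bond. The class takes in which changing bonds share an atom and leaves out all else in a structure; in size the members go up to 10 non-hydrogen atoms.

The reactant is a single open chain with two adjacent carbonyl carbons. C4 is the amide carbon: it bears a doubly bonded oxygen and a methylamino group, and it is joined to C2. C2 is the ketone carbon, doubly bonded to O9, and it stands between C4 and C6. C6 is a methylene carbon that bears a hydroxyl group. The step takes C2 out of the chain: C6-C2 and C4-C2 break, and C6-C4 forms. C2-O9, a double bond in the reactant, rises to a triple bond. At the saddle point three of the four labelled atoms form a ring, and the fourth lies outside it. Two molecules come out of the one. C2 and O9 now make up carbon monoxide, drawn with a negative formal charge on C2 and a positive one on O9. The other product is an amide in which the new bond C6-C4 joins the methylene carbon directly to the amide carbon.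

Both barriers count from the minimum at the reactant end of the path, at B3LYP-D3(BJ)/def2-SVP in the gas phase, with geometries and harmonic frequencies of that level; in this class one molecule passes through the saddle point. At absolute zero the vibrations still hold energy, the zero-point energy; its change up to the saddle point corrects the electronic barrier. The electronic barrier of this step, 69.0 kcal/mol, becomes 65.6 kcal/mol with zero-point energy: the correction amounts to -3.4 kcal/mol. Four in five of 36 counted steps of the class show a correction from -4.1 kcal/mol to -2.7 kcal/mol, median -3.2 kcal/mol; this step's correction lies inside that range. With only the electronic barrier of a further step in hand: take off 3.2 kcal/mol, keep 0.9 kcal/mol as margin; at least four of five counted steps lay inside. Here: 69.0 kcal/mol less 3.2 kcal/mol leaves 65.8 kcal/mol, against 65.6 kcal/mol computed: 0.2 kcal/mol apart, inside the margin.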